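`C[N+:9](=[CH2:10])[CH-:7]/[CH:2]=[C:4](/c1ccc(Cl)cc1)[CH3:5]`

Bonds H5-C10 and H5-C5 are the ones to settle in the reaction as drawn: `C[N+:9](=[CH2:10])[CH-:7]/[CH:2]=[C:4](/c1ccc(Cl)cc1)[CH3:5]>>C[N:9]([CH3:10])/[CH:7]=[CH:2]\[C:4](c1ccc(Cl)cc1)=[CH2:5]`. As drawn, from left to right, this step is a [1,6] shift of hydrogen from a methyl group, cis to the dipole on the far carbon of the vinyl group, to the methylene end of a vinyl azomethine ylide, giving an N-methyl-1-aminodiene.

What is the molecule on the left? N9 bears a formal positive charge and has three neighbours: a methyl group, C10 through a double bond, and C7 through a single bond. C10 is a methylene carbon. C7 carries one hydrogen and the formal negative charge, and its remaining neighbour is C2, joined by a single bond. C2 is double-bonded to C4. C4 bears a para-chlorophenyl group and C5, a methyl carbon, and H5 is one of the hydrogens on C5.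

What is the molecule on the right? It is an aminodiene with no formal charge on any atom. N9 carries two methyl groups, one of them being C10, and C7 is its third neighbour. C5 is now a terminal methylene carbon on C4.

Which bonds differ between the two sides? H5-C10 is new on the product side and H5-C5 is gone, as H5 passes from C5 to C10. C5-C4 rises to a double bond, and C2-C7 rises to a double bond. C4-C2 drops to a single bond, and N9-C10 drops to a single bond.

Electronic energies in the gas phase are used throughout; reaction energies are differences between the reactant and the product, each at its lowest located minimum; one set of geometries, optimised at B3LYP-D3(BJ)/def2-SVP, serves both levels. This step's reaction energy is -18.3 kcal/mol at B3LYP-D3(BJ)/def2-SVP and -24.0 kcal/mol at ωB97M-V/def2-TZVP; the shift is -5.7 kcal/mol. In this class, with 127 steps counted, the median shift is -4.5 kcal/mol and eight of ten fall between -5.7 kcal/mol and -3.3 kcal/mol; this step, one of those counted, lies at the lower end of that span. For a further step of this class, the class's rule gives that step's reaction energy at ωB97M-V/def2-TZVP as the one at B3LYP-D3(BJ)/def2-SVP less 4.5 kcal/mol, with a margin of 1.2 kcal/mol, that span's farthest reach from its median; it is the shift's spread that the margin measures: how near either level comes to the true value is another matter. Applied to this step, the rule turns -18.3 kcal/mol into -22.8 kcal/mol (less 4.5 kcal/mol); the calculation at ωB97M-V/def2-TZVP has -24.0 kcal/mol; the difference, 1.2 kcal/mol, is inside the margin; if the 4.5 kcal/mol is left out, the gap comes to 5.7 kcal/mol.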